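Note to self, one step to keep straight. Start with what sits at the reacting atoms in `N#[C:8][C:1](N)=[C:3](O)[OH:5]`: C1 carries the amino group and the cyano group, whose carbon is C8, and C3 carries two hydroxyl groups, one of them O5. The whole step as drawn: `N#[C:8][C:1](N)=[C:3](O)[OH:5]>>N[C:1]#[C:3]O.N#[C:8][OH:5]`. A carbon-oxygen bond forms, a carbon-carbon bond breaks, a carbon-oxygen bond breaks and a carbon-carbon double bond becomes a triple bond: this pattern the step shares with the other members of its class, steps that start from one molecule, all from a public data set, all recomputed alike. In the steps of one class the same bonds change and the same ones share an atom; the members have at most 10 non-hydrogen atoms. The reactant is one small open-chain molecule, and C1 and C3 are its two alkene carbons, joined by a double bond. Neither of them bears a hydrogen; the hydrogens sit on the amino nitrogen and the two hydroxyl oxygens. C8 has a single bond to C1 and a triple bond to its nitrogen. O5 and C8 are unbonded in the reactant, and the chain between them runs through C3 and C1. At the saddle point, C1, C3, O5 and C8 form a ring of four atoms. O5-C8 is the new bond, C1-C8 breaks and C3-O5 breaks in the same step, and C3-C1 rises to a triple bond. Two molecules come out. In `N[C:1]#[C:3]O`, C1 now bears the amino group and C3 the remaining hydroxyl group, on either end of the new triple bond. The other product, `N#[C:8][OH:5]`, is cyanic acid, with O5 and its hydrogen now on C8. Geometries from B3LYP-D3(BJ)/def2-SVP; on them electronic energies in the gas phase, barriers from the minimum at the reactant end of the path. At M06-2X/def2-TZVP this step's barrier is 98.0 kcal/mol, at ωB97M-V/def2-TZVP 93.9 kcal/mol: a move by -4.1 kcal/mol. That move has a median of -2.3 kcal/mol in its class (87 steps computed alike) and runs from -3.5 kcal/mol to -1.5 kcal/mol in eight of ten: this step lies under the lower end of that span. The barrier at ωB97M-V/def2-TZVP of a next step computed alike is estimated by its barrier at M06-2X/def2-TZVP with the class's median added, give or take 1.2 kcal/mol: the sum lay that near in eight of ten or more of the steps counted. This step itself: 98.0 kcal/mol at M06-2X/def2-TZVP against 93.9 kcal/mol at ωB97M-V/def2-TZVP, 4.1 kcal/mol apart; with the median added 95.7 kcal/mol, 1.8 kcal/mol apart: outside the allowance. This step is itself among the 87 steps counted.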